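Notes to self on one step, worked through from the drawings. Start at the reactant end of the path, every bond still as drawn on the left: `[BH3-:8][NH3+:6].C1CC([C:7](C2CC2)=[O:2])C1>>[BH2:8][NH2:6].C1CC([C@@H:7](C2CC2)[OH:2])C1`. Two molecules stand on that side. The amine borane `[BH3-:8][NH3+:6]` is one boron and one nitrogen joined by B8-N6, with three hydrogens on each atom. Boron carries the formal minus charge, nitrogen the formal plus. Of those six hydrogens, two move, named here after the atoms they start on: H8 on B8 and H6 on N6. The ketone `[O:2]=[C:7](C1CCC1)C1CC1` has its carbonyl carbon C7 double-bonded to O2. C7 bears no hydrogen; its two other substituents are a cyclobutyl group and a cyclopropyl group. The cyclobutyl ring has four carbons, the cyclopropyl ring three. Each ring is attached through a carbon that bears one hydrogen. O2 bears nothing beyond C7. The step drawn here, read from left to right, is a transfer of two hydrogens from an amine borane to a carbonyl group.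

Now the account of the bonds, one hydrogen at a time. H8 goes from boron to carbon: B8-H8 breaks and H8-C7 forms. H6 goes from nitrogen to oxygen: H6-N6 breaks and H6-O2 forms. Two bonds form and two break, all four in the same step, and nothing is drawn between the two sides of the arrow. C7-O2 drops to a single bond. The two hydrogens start on bonded neighbours, B8 and N6, and end on bonded neighbours, C7 and O2. Neither C7 nor O2 bears a hydrogen on the left, and each bears exactly one on the right. B8 and N6 each bear three hydrogens on the left and two on the right.

On the right stand two molecules again. B8 and N6 remain bonded in `[BH2:8][NH2:6]`, which is drawn with no formal charges. The secondary alcohol `[OH:2][C@@H:7](C1CCC1)C1CC1` has four different substituents on C7: H8, the hydroxyl oxygen O2 with the former H6 on it, the cyclobutyl group and the cyclopropyl group. C7 is therefore a stereocentre, drawn with one configuration. Both rings keep all their bonds as drawn; neither opens.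

A bond's progress is the share made of its change in Wiberg bond order from end to end of the path; the energies, electronic, in the gas phase, at B3LYP-D3(BJ)/def2-SVP, count from the complex of the two partners. 14.1 kcal/mol is the barrier, -7.3 kcal/mol the reaction energy. The saddle point in numbers: H6-O2 1.32 Å (bond order 0.33), H8-C7 1.39 Å (bond order 0.41), H6-N6 1.18 Å (bond order 0.56) and B8-H8 1.36 Å (bond order 0.52). On the mean the four forming and breaking bonds have come 40% of their way at the saddle point; the 235 steps of its class computed alike show a median of 38%, eight of ten between 34% and 40%: this step lies at the upper edge of that span, within a point of its end. Up to a reaction energy of -17.5 kcal/mol, their median, these steps make up the more downhill half, with saddle points at a median of 36%; the other half at 39%: in this class the bonds have come less far at the saddle points of the more downhill steps; this step is of the less downhill half. Taken class by class, 167 classes computed alike: the classes' saddle points lie at a median of 26% in the third with the most downhill median reaction energies (-107.9 kcal/mol to -35.0 kcal/mol), 39% in the middle third, 51% in the third at the uphill end (-7.8 kcal/mol to +38.4 kcal/mol); this step's class, at -17.5 kcal/mol, belongs to the middle third; for related steps textbooks know this direction, the more downhill the earlier the saddle point, as the Hammond postulate. A next step of this step's class has 4 points to allow for around the class's median: eight of ten or more of its steps keep within that; less far the more downhill that next step is.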